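`[CH:2]#[N+:7][S-:8].c1coc([C:9]2=[CH:1]CCC2)n1`

The bonds to be made and changed here run between C2, C9, S8, C1 and N7, and the labelled reaction lays them out: `[CH:2]#[N+:7][S-:8].c1coc([C:9]2=[CH:1]CCC2)n1>>c1coc([C@@:9]23CCC[C@@H:1]2[S:8][N:7]=[CH:2]3)n1`. The step drawn here, read from left to right, is a 1,3-dipolar cycloaddition of a nitrile sulfide to an alkene. The nitrile sulfide `[CH:2]#[N+:7][S-:8]` is a chain of three atoms: C2 carries one hydrogen and a triple bond to N7, N7 bears a formal plus charge, and the terminal sulfur S8 bears a formal minus charge. The alkene `[CH:1]1=[C:9](c2ncco2)CCC1` is a cyclopentene with its double bond between C9 and C1. C1 carries one hydrogen. C9 carries no hydrogen and holds an oxazole ring, attached through the oxazole carbon that lies between its oxygen and its nitrogen. The other three ring atoms of the cyclopentene are methylene groups. Two bonds form, C2-C9 and S8-C1, and no bond breaks outright. The triple bond C2-N7 becomes a double bond, and C9-C1 drops to a single bond. N7 keeps its two neighbours and gains no new partner. The carbon end of the nitrile sulfide joins the ring carbon that holds the oxazole, and the sulfur end joins the ring carbon that holds the hydrogen. New in the product `[CH:2]1=[N:7][S:8][C@H:1]2CCC[C@@:9]12c1ncco1` is a five-membered ring of C9, C1, S8, N7 and C2, fused to the carbocycle along C9-C1. C9 now bears four carbon neighbours, C1 bears sulfur beside its hydrogen, and the formal charges are gone. On geometries from B3LYP-D3(BJ)/def2-SVP throughout: electronic energies in the gas phase, with barriers from the separated molecules. From M06-2X/def2-TZVP to ωB97M-V/def2-TZVP this step's barrier goes from 8.9 kcal/mol to 7.3 kcal/mol: by -1.6 kcal/mol. The 462 steps of its class computed alike show -1.4 kcal/mol in the median for that change, eight of ten between -2.1 kcal/mol and -0.9 kcal/mol: this step lies inside that span. A next step of this class computed alike: its barrier at M06-2X/def2-TZVP plus the class's median, give or take 0.7 kcal/mol, is what to expect at ωB97M-V/def2-TZVP: it held in eight of ten or more of these steps. For this step the sum is 7.5 kcal/mol and the barrier at ωB97M-V/def2-TZVP 7.3 kcal/mol: 0.2 kcal/mol apart, within the allowance; without the median added the miss is 1.6 kcal/mol; this step is one of the 462 steps counted.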